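On the board we have an amino dialdehyde, a central carbon carrying an amino group and two formyl groups, and beside it a hydrogen molecule: `NC(C=O)[CH:8]=[O:5].[H][H]>>NC(C=O)[CH2:8][OH:5]`. One formyl group takes up both hydrogen atoms and ends as a hydroxymethyl group. C8-Ha forms, O5-Hb forms, Hb-Ha breaks. In the calculation where the path begins, the two partners lie side by side in one complex.

In the order reactant end of the path, transition state, product end, the bonds that change have these Wiberg orders (IAO basis, at B3LYP-D3(BJ)/def2-SVP): C8-Ha 0.00, 0.39, 0.94; O5-Hb 0.00, 0.16, 0.87; Hb-Ha 0.99, 0.26, 0.00; C8-O5 1.93, 1.15, 0.98.

The reacting atoms close a ring of four at the transition state, with the hydrogen molecule lying across the carbonyl bond. Hb-Ha is the only bond of the hydrogen molecule, and O5-Hb is the hydroxyl bond of the product; among the bonds that form or break the one furthest along at the transition state is Hb-Ha, which breaks, at 73% of its change in bond order; the one least far along is O5-Hb, which forms, at 18%.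

The IAO charges on the named atoms, at B3LYP-D3(BJ)/def2-SVP, in e, again at the reactant end of the path, the transition state and the product end: Ha 0.01, 0.00, 0.12; Hb -0.02, 0.36, 0.34; O5 -0.36, -0.66, -0.53; C8 0.26, 0.14, -0.05.

O5 is the carbonyl oxygen of the reacting formyl group, bonded to C8 alone at the start and bearing Hb at the end; at the transition state O5 is more negative than at the reactant end of the path, by 0.30 e, and than at the product end, by 0.13 e. Hb is the hydrogen atom that ends on that oxygen, and its partner Ha ends on the carbon; the largest shift toward positive charge among the named atoms on the way to the transition state is Hb's: 0.38 e. Summed without regard to sign, the charge on the named atoms is larger at the transition state than at either end of the path. Added up over the changing bonds that end at one atom, the Wiberg orders at the reactant end of the path, at the transition state and at the product end come to: O5 (O5-Hb and C8-O5): 1.93, 1.31, 1.85, lowest at the transition state; Hb (O5-Hb and Hb-Ha): 0.99, 0.42, 0.87, lowest at the transition state. Where a labelled atom with two or more changing bonds is more negative at the transition state than at either end of the path, the sum of these bonds' orders is lowest at the transition state, by 0.10 or more against both ends, in 95 of every 100 such atoms in the steps computed for this set as this one was, neither lowest nor highest by that much in 5, and highest in 0; O5 belongs to the 95 with the lowest sum at the transition state.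

For the addition of the hydrogen molecule across the formyl group we get a barrier in electronic energy above the separated molecules at ωB97M-V/def2-TZVP//B3LYP-D3(BJ)/def2-SVP in the gas phase that comes to 66.8 kcal/mol.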